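`C[Se@:5](=[O:8])[C:1]1(C2CCC2)CC[CH2:6]1`

Start with what sits where. The selenium Se5 carries a methyl group and the oxygen O8, and it is bonded to C1. C1 also bears a cyclobutyl group. Its ring neighbour C6 carries the hydrogen H6. The molecule has two four-membered rings, and the reacting one is the ring that holds C1 and C6. Here is the step as drawn: `C[Se@:5](=[O:8])[C:1]1(C2CCC2)CC[CH2:6]1>>C[Se:5][OH:8].C1CC([C:1]2=[CH:6]CC2)C1`.

What has to change? The H6-O8 bond forms, the H6-C6 bond breaks and the C1-Se5 bond breaks, while C6-C1 rises to a double bond and Se5-O8 drops to a single bond. The step drawn here, read from left to right, is a selenoxide syn elimination.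

What would you forecast from the drawing alone? The forecaster pictured one cyclic transition state with no outside base. It reasoned that the double bond must appear inside a four-membered ring, so the barrier should lie somewhat above that of an open-chain case. For the overall energy, the forecaster reasoned that a weak carbon-selenium bond and a carbon-hydrogen bond would be traded for a strong oxygen-hydrogen bond and a carbon-carbon pi bond. It expected the step to end downhill, with the ring double bond offsetting part of the gain.

So how high is the barrier? Fix the terms first: unless something else is named, an energy here is an electronic energy at ωB97M-V/def2-TZVP on geometries from B3LYP-D3(BJ)/def2-SVP in the gas phase and a barrier is counted from the reactant at its lowest located minimum. The climb to the saddle point comes out as a barrier of 28.8 kcal/mol at ωB97M-V/def2-TZVP//B3LYP-D3(BJ)/def2-SVP in the gas phase, in electronic energy, above the reactant at its lowest located minimum. The blind forecast of 22.0 kcal/mol for the barrier in electronic energy above the reactant at its lowest located minimum at ωB97M-V/def2-TZVP//B3LYP-D3(BJ)/def2-SVP in the gas phase turned out 6.8 kcal/mol too low.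

Where else can the count begin? The minimum at the reactant end of the path is a starting point of its own, and from there the calculation has a barrier of 28.8 kcal/mol at ωB97M-V/def2-TZVP//B3LYP-D3(BJ)/def2-SVP in the gas phase, in electronic energy, above the minimum at the reactant end of the path.

Now keep the structures and change the method. With the saddle point and the minima on both sides kept as optimised at B3LYP-D3(BJ)/def2-SVP, the barrier in electronic energy above the reactant at its lowest located minimum in the gas phase comes to 20.5 kcal/mol at B3LYP-D3(BJ)/def2-SVP, 23.2 kcal/mol at B3LYP-D3(BJ)/6-31G(d), 25.2 kcal/mol at PBE0-D3(BJ)/def2-TZVP, 29.2 kcal/mol at ωB97X-D/def2-TZVP and 28.8 kcal/mol at ωB97M-V/def2-TZVP. Take each one against the geometry's own level. To begin with, going from B3LYP-D3(BJ)/def2-SVP to B3LYP-D3(BJ)/6-31G(d)//B3LYP-D3(BJ)/def2-SVP, in electronic energy in the gas phase, raises the barrier, counted from the reactant at its lowest located minimum, by 2.7 kcal/mol. Next, going from B3LYP-D3(BJ)/def2-SVP to PBE0-D3(BJ)/def2-TZVP//B3LYP-D3(BJ)/def2-SVP, in electronic energy in the gas phase, raises the barrier, counted from the reactant at its lowest located minimum, by 4.7 kcal/mol. Then, going from B3LYP-D3(BJ)/def2-SVP to ωB97X-D/def2-TZVP//B3LYP-D3(BJ)/def2-SVP, in electronic energy in the gas phase, raises the barrier, counted from the reactant at its lowest located minimum, by 8.7 kcal/mol.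

What does a continuum solvent do to the climb? In the first case, going from the gas phase to a conductor-like polarizable continuum model of toluene at B3LYP-D3(BJ)/def2-SVP, in electronic energy, raises the barrier, counted from the reactant at its lowest located minimum, by 1.4 kcal/mol. In the second, going from the gas phase to the SMD (solvation model based on density) continuum model of toluene at B3LYP-D3(BJ)/def2-SVP, in electronic energy, moves the barrier, counted from the reactant at its lowest located minimum, by 0.8 kcal/mol: the two values count as about the same. In the third, going from the gas phase to a conductor-like polarizable continuum model of acetonitrile at B3LYP-D3(BJ)/def2-SVP, in electronic energy, raises the barrier, counted from the reactant at its lowest located minimum, by 2.5 kcal/mol. In the fourth, going from the gas phase to the SMD (solvation model based on density) continuum model of acetonitrile at B3LYP-D3(BJ)/def2-SVP, in electronic energy, raises the barrier, counted from the reactant at its lowest located minimum, by 2.0 kcal/mol.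

Where does the step lead? The path shows a 1.0 kcal/mol reaction energy at ωB97M-V/def2-TZVP//B3LYP-D3(BJ)/def2-SVP in the gas phase, in electronic energy, between the minima at the two ends of the path. The geometry's own level has a -1.7 kcal/mol reaction energy at B3LYP-D3(BJ)/def2-SVP in the gas phase, in electronic energy, between the minima at the two ends of the path. The separated products give a 7.2 kcal/mol reaction energy at ωB97M-V/def2-TZVP//B3LYP-D3(BJ)/def2-SVP in the gas phase, in electronic energy, between the separate, relaxed molecules of the two sides. The blind forecast of -6.0 kcal/mol for the reaction energy in electronic energy between the separate, relaxed molecules of the two sides at ωB97M-V/def2-TZVP//B3LYP-D3(BJ)/def2-SVP in the gas phase turned out 13.2 kcal/mol too low.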